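`CC(C)[C:7]1=[CH:2][C@H:4](C)[S:5](=O)(=O)[CH2:3]1>>CC(C)[C:7](/[CH:2]=[CH:4]/C)=[CH2:3].O=[S:5]=O`

`C[Si](C)(C)O[C:7]1=[CH:2][C@@H:4](C)[S:5](=O)(=O)[CH2:3]1>>C[Si](C)(C)O[C:7](/[CH:2]=[CH:4]/C)=[CH2:3].O=[S:5]=O`

The pair shown is made of two reactions of a single class: each time, from left to right as drawn, a cheletropic loss of sulfur dioxide from a 3-sulfolene to a diene.

Both reactions begin with the same kind of left-hand side: a single molecule, a five-membered ring of four carbons and one sulfur, with two oxygens on the sulfur. Within this ring, S5 is bonded to C3 and to C4, C4 carries a methyl group and is bonded to C2, and a double bond joins C2 to C7. Each right-hand side holds two molecules: sulfur dioxide, made up of S5 and its two oxygens, and an open-chain diene. The C4-S5 and C3-S5 bonds are gone on the right-hand side. The diene has two double bonds that the left-hand side lacks: C4-C2 rises to a double bond, and C7-C3 rises to a double bond. C2-C7 drops to a single bond. The one group that is changed stands on C7: in the isopropyl member it is an isopropyl group, bonded through its central carbon, and in the trimethylsiloxy member it is a trimethylsiloxy group, bonded through its oxygen. On the left-hand side, C7 is itself an atom whose bonds change; it is bonded to C2 and C3, and C3 separates it from S5. On the right-hand side, the group sits on the same atom, C7, which is double-bonded to C3 and singly bonded to C2.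

The four numbers rest on the structures optimised at B3LYP-D3(BJ)/def2-SVP; reaction energies are ranked with their signs, the more negative being the lower, and not ranked at 1.0 kcal/mol or less apart; either member's reaction energy is a difference between the separate, relaxed molecules of the two sides: right-hand side less left-hand side; the four reaction energies are electronic energies, computed for the gas phase.

At B3LYP-D3(BJ)/def2-SVP the isopropyl member shows a reaction energy of 10.7 kcal/mol, the trimethylsiloxy member one of 8.6 kcal/mol; the trimethylsiloxy member's reaction energy is the lower of the two, by 2.1 kcal/mol.

The isopropyl member has a reaction energy of 14.8 kcal/mol at B3LYP-D3(BJ)/def2-TZVP, the trimethylsiloxy member one of 11.5 kcal/mol; the trimethylsiloxy member's reaction energy is the lower of the two, by 3.3 kcal/mol.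

On paper, the trimethylsiloxy member's reaction forwards and the isopropyl member's backwards add up to an exchange, whose energy is the trimethylsiloxy member's reaction energy less the isopropyl member's.

From B3LYP-D3(BJ)/def2-SVP to B3LYP-D3(BJ)/def2-TZVP, +4.1 kcal/mol is the shift of the isopropyl member's reaction energy and +2.9 kcal/mol that of the trimethylsiloxy member's; the difference between the two changes by 1.2 kcal/mol, from -2.1 kcal/mol to -3.3 kcal/mol.

The count for this class covers 438 pairs built from 294 reactions: 0.6 kcal/mol is the median size of a difference's change, 4.2 kcal/mol that of a reaction energy's shift; in eight pairs out of ten the change is 1.3 kcal/mol or less; for the 330 pairs that can be ranked at B3LYP-D3(BJ)/def2-SVP, the ranking at B3LYP-D3(BJ)/def2-TZVP is the same in 299, reversed in none and too close to call in 31; this pair was itself counted for the class.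

For one more pair from the class, carry the difference at B3LYP-D3(BJ)/def2-SVP over unchanged; eight times out of ten the difference at B3LYP-D3(BJ)/def2-TZVP lies within 1.3 kcal/mol of that; the ranking is kept in 299 of 330 ranked pairs; for a single reaction energy the median shift is 4.2 kcal/mol: at least twice a difference's 0.6 kcal/mol; the counts compare one setting with the other and give no verdict on either level.

Carried over unchanged, this pair's difference would be off by 1.2 kcal/mol, within the 1.3 kcal/mol allowed; the ranking is the same both times: the trimethylsiloxy member lies lower at B3LYP-D3(BJ)/def2-SVP and at B3LYP-D3(BJ)/def2-TZVP.

How often such an estimate holds was counted on some computed cases of the class; for further cases it may hold less often.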